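`C[C@@:6]1([CH:2]=O)[CH:3]=[CH:5][CH:9]=[C:4]1C1CCCC1>>C[C:6]1=[CH:3][CH:5]=[CH:9][C@:4]1(C1CCCC1)[CH:2]=O`

`C[C@:6]1([CH:2]=O)[CH:3]=[CH:5][CH:9]=[C:4]1c1ccc(Cl)cc1>>C[C:6]1=[CH:3][CH:5]=[CH:9][C@@:4]1(c1ccc(Cl)cc1)[CH:2]=O`

Taken from left to right as drawn, the one reaction is a [1,5]-sigmatropic shift of an acyl group around a cyclopentadiene ring and so is the other.

The single change between the two structures is the group on C4: a cyclopentyl group in the cyclopentyl member, a 4-chlorophenyl group in the 4-chlorophenyl member. On the left-hand side of each reaction stands a five-membered ring with C5-C3 and C4-C9 drawn as double bonds. C6, the ring carbon next to C4, carries a methyl group and a formyl group, and the formyl carbon is C2. On the right-hand side stands the isomer with the formyl group on C4: C4 holds C2 and the varied group, and C6 holds the methyl group alone.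

In both members the right-hand side has the new bond C2-C4, and C2-C6 is lost. In the ring, C6-C3 rises to a double bond, C9-C5 rises to a double bond, C4-C9 drops to a single bond and C5-C3 drops to a single bond.

On the left-hand side the varied group sits on C4, an atom whose bonds change, next to C6, the atom that holds C2. On the right-hand side it sits on C4, the atom that holds C2, and shares that carbon with the formyl group. The cyclopentyl group joins C4 through a saturated ring carbon. The 4-chlorophenyl group joins C4 through a carbon of its benzene ring, and its chlorine stands on the ring carbon opposite that point of attachment.

Gas phase and electronic energy are common to the four reaction energies; a reaction energy is, for both members, the difference between the reactant and the product, each at its lowest located minimum, left-hand side subtracted from right-hand side; the structures of reactants and products were optimised once, at B3LYP-D3(BJ)/def2-SVP, and both levels use them; a difference of 1.0 kcal/mol or less is too close to call; above that, the lower reaction energy is the more negative or less positive one.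

At B3LYP/def2-SVP the cyclopentyl member shows a reaction energy of 0.3 kcal/mol, the 4-chlorophenyl member one of 5.4 kcal/mol; the difference comes to 5.1 kcal/mol, and the lower value belongs to the cyclopentyl member.

At B3LYP-D3(BJ)/def2-SVP, -0.9 kcal/mol is computed as the reaction energy of the cyclopentyl member, 4.9 kcal/mol as that of the 4-chlorophenyl member; the two differ by 5.8 kcal/mol, with the cyclopentyl member the lower.

The difference, the 4-chlorophenyl member's reaction energy less the cyclopentyl member's, is itself a reaction energy: that of a formal exchange, the 4-chlorophenyl member's reaction run forwards and the cyclopentyl member's run backwards.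

Between B3LYP/def2-SVP and B3LYP-D3(BJ)/def2-SVP the shifts in reaction energy are -1.2 kcal/mol for the cyclopentyl member, -0.5 kcal/mol for the 4-chlorophenyl member; with its sign, the difference is +5.1 kcal/mol before and +5.8 kcal/mol after the change, 0.7 kcal/mol apart.

For this class the count runs over 155 pairs, which draw on 129 reactions: 0.3 kcal/mol is the median size of a difference's change, 0.9 kcal/mol that of a reaction energy's shift; in eight pairs out of ten the change is 0.8 kcal/mol or less; 77 pairs can be ranked at B3LYP/def2-SVP, and at B3LYP-D3(BJ)/def2-SVP the ranking is unchanged in 66, reversed in none and lost, as too close, in 11; that count includes this pair.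

Looking ahead to the next pair of this class, the difference at B3LYP/def2-SVP is kept as the estimate at B3LYP-D3(BJ)/def2-SVP, with 0.8 kcal/mol either way covering eight cases out of ten; the lower member stays the lower in 66 of 77 pairs that can be ranked; one reaction energy alone shifts by 0.9 kcal/mol in the median, at least double the 0.3 kcal/mol of a difference; what is measured is the change of level, not the error of either level.

In this pair the difference changes by 0.7 kcal/mol, within the rule's 0.8 kcal/mol; and the cyclopentyl member keeps the lower reaction energy from B3LYP/def2-SVP to B3LYP-D3(BJ)/def2-SVP.

How often such an estimate holds was counted on some computed cases of the class; for further cases it may hold less often.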